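`[CH2:2]=[S+:1][O-:3].CO/[CH:6]=[CH:7]/C=O`

The two bonds to be made, C2-C7 and O3-C6, can be read off the reaction as drawn: `[CH2:2]=[S+:1][O-:3].CO/[CH:6]=[CH:7]/C=O>>CO[C@@H:6]1[O:3][S:1][CH2:2][C@H:7]1C=O`. As drawn, from left to right, this step is a 1,3-dipolar cycloaddition of a sulfine (a thiocarbonyl oxide) to an alkene.

In the sulfine, S1 is the middle atom: it carries the formal positive charge, is doubly bonded to the methylene carbon C2 and singly bonded to O3, which carries the formal negative charge. In the alkene, C6 bears the methoxy group and C7 bears the formyl group. As drawn, no bond breaks outright in this step: C2-S1 drops to a single bond, and C7-C6 drops to a single bond. C2 attaches to C7 and O3 attaches to C6, so a five-membered ring closes in the product, built from O3, S1, C2, C7 and C6, with the methoxy group on C6 and the formyl group on C7.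

The saddle point and the minima on both sides were optimised at B3LYP-D3(BJ)/def2-SVP, and every other level named below is a single point on those geometries. At the saddle point the reacting atoms form a ring of five atoms, and the transition state is exo, with the formyl group s-trans to the reacting C6-C7 double bond. How high is the barrier at the level of the geometry, what do the other levels give for this one saddle point, and how far apart do the numbers lie?

The level is B3LYP-D3(BJ)/def2-SVP in the gas phase and the energies are given in electronic energy, unless something else is named; a barrier is counted from the separated molecules. The reference value is a barrier in electronic energy above the separated molecules at B3LYP-D3(BJ)/def2-SVP in the gas phase that comes to 6.3 kcal/mol. Changing the functional and keeping the basis set yields a barrier in electronic energy above the separated molecules at PBE0-D3(BJ)/def2-SVP//B3LYP-D3(BJ)/def2-SVP in the gas phase that comes to 5.8 kcal/mol. Changing the basis set and keeping the functional yields a barrier in electronic energy above the separated molecules at B3LYP-D3(BJ)/def2-TZVP//B3LYP-D3(BJ)/def2-SVP in the gas phase that comes to 14.9 kcal/mol. On that basis set, a further functional brings a barrier in electronic energy above the separated molecules at M06-2X/def2-TZVP//B3LYP-D3(BJ)/def2-SVP in the gas phase that comes to 16.7 kcal/mol. The series closes with a barrier in electronic energy above the separated molecules at ωB97X-D/def2-TZVP//B3LYP-D3(BJ)/def2-SVP in the gas phase that comes to 20.0 kcal/mol.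

Now the reaction energies, with the levels taken in that order. The reference value here is a reaction energy in electronic energy between the separate, relaxed molecules of the two sides at B3LYP-D3(BJ)/def2-SVP in the gas phase that comes to -42.1 kcal/mol. Next comes a reaction energy in electronic energy between the separate, relaxed molecules of the two sides at PBE0-D3(BJ)/def2-SVP//B3LYP-D3(BJ)/def2-SVP in the gas phase that comes to -49.3 kcal/mol. The third entry is a reaction energy in electronic energy between the separate, relaxed molecules of the two sides at B3LYP-D3(BJ)/def2-TZVP//B3LYP-D3(BJ)/def2-SVP in the gas phase that comes to -23.2 kcal/mol. The fourth entry is a reaction energy in electronic energy between the separate, relaxed molecules of the two sides at M06-2X/def2-TZVP//B3LYP-D3(BJ)/def2-SVP in the gas phase that comes to -34.5 kcal/mol. The series closes with a reaction energy in electronic energy between the separate, relaxed molecules of the two sides at ωB97X-D/def2-TZVP//B3LYP-D3(BJ)/def2-SVP in the gas phase that comes to -28.7 kcal/mol.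

How far does each barrier lie from the reference value? Keeping the basis set, set against B3LYP-D3(BJ)/def2-SVP, PBE0-D3(BJ)/def2-SVP//B3LYP-D3(BJ)/def2-SVP moves the barrier, counted from the separated molecules, by 0.6 kcal/mol, which counts as about the same, both in electronic energy in the gas phase. Keeping the functional, set against B3LYP-D3(BJ)/def2-SVP, B3LYP-D3(BJ)/def2-TZVP//B3LYP-D3(BJ)/def2-SVP raises the barrier, counted from the separated molecules, by 8.6 kcal/mol, both in electronic energy in the gas phase. With a further functional on that basis set, set against B3LYP-D3(BJ)/def2-SVP, M06-2X/def2-TZVP//B3LYP-D3(BJ)/def2-SVP raises the barrier, counted from the separated molecules, by 10.4 kcal/mol, both in electronic energy in the gas phase. Last in the series, set against B3LYP-D3(BJ)/def2-SVP, ωB97X-D/def2-TZVP//B3LYP-D3(BJ)/def2-SVP raises the barrier, counted from the separated molecules, by 13.6 kcal/mol, both in electronic energy in the gas phase.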